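`C/[N:2]=[CH:6]/[C:1](C(F)(F)F)=[C:5](/C)[CH3:9]`

H9-N2 forms and H9-C9 breaks in this reaction as drawn: `C/[N:2]=[CH:6]/[C:1](C(F)(F)F)=[C:5](/C)[CH3:9]>>C[NH:2]/[CH:6]=[C:1](/C(F)(F)F)[C:5](C)=[CH2:9]`

As drawn, from left to right, this step is a [1,5] sigmatropic shift of hydrogen from a methyl group, cis to the imine carbon and facing the lone pair of nitrogen, to the nitrogen of a 1-azadiene, giving a dienamine.

What stands on each side? The reactant `C/N=C/C(=C(C)C)C(F)(F)F` is the azadiene, an open chain. The product `C=C(C)/C(=C\NC)C(F)(F)F` is the dienamine, also an open chain, and the two molecules are isomers.

Where does the hydrogen start and where does it end? H9 starts on C9, and the loss of H9-C9 turns that methyl group into a methylene end with two hydrogens. N2 carries no hydrogen on the reactant side. The new H9-N2 bond gives it one.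

What happens to the bonds between C9 and N2? C9-C5 rises to a double bond. C5-C1 drops to a single bond. C1-C6 rises to a double bond. C6-N2 drops to a single bond. The chain between the two ends of the shift has its double bonds in new places: C6-N2 and C5-C1 on the left, C9-C5 and C1-C6 on the right.

What else sits at the reacting atoms? C1 bears the trifluoromethyl group. C5 bears a methyl group beside C9. N2 bears a methyl group of its own, and C6 bears one hydrogen.

The class is one in which one molecule becomes another; the level is B3LYP-D3(BJ)/def2-SVP in the gas phase, for geometries and harmonic frequencies too; the two reaction energies told here are taken between the reactant and the product, each at its lowest located minimum, as the product side's energy less the reactant side's.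

For this step the calculation gives a reaction energy of -2.2 kcal/mol in electronic energy and of -1.1 kcal/mol with zero-point energy: its correction is +1.1 kcal/mol.

Zero-point energy is what vibrations hold even at absolute zero; no molecule is gained or lost here, so the correction reflects stiffer or softer vibrations, not more or fewer of them.

Leaving the class aside and counting all 14,077 computed steps in which one molecule becomes another, none larger than 26 non-hydrogen atoms, the corrections have their median at 0.0 kcal/mol; -0.9 kcal/mol to +1.8 kcal/mol holds four in five; so a step of no known class is estimated by its electronic reaction energy unchanged, with 1.8 kcal/mol as the margin.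

Set apart as this class, 71 counted steps show a median correction of +0.9 kcal/mol, with +0.8 kcal/mol to +1.2 kcal/mol for four in five; this step's own correction lies inside that range.

The class's rule gives a further step's reaction energy with zero-point energy as its electronic reaction energy plus 0.9 kcal/mol, give or take 0.3 kcal/mol (how far that range reaches from its median); the two margins come from how far the corrections scatter; the error of the level itself is in neither.

Worked on this step, the rule by the count of molecules keeps -2.2 kcal/mol; computed: -1.1 kcal/mol; 1.1 kcal/mol apart, inside the count's margin of 1.8 kcal/mol.

The class's rule on this step: -2.2 kcal/mol plus 0.9 kcal/mol gives -1.3 kcal/mol, 0.2 kcal/mol from the computed -1.1 kcal/mol, inside the class's margin of 0.3 kcal/mol; on this step the class's rule is the closer of the two.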